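What sits at the reacting atoms in `[CH:3]#[N+:2][NH-:4].C[C:6](C)=[CH:9]C#N>>C[C:6]1(C)[CH:3]=[N:2][NH:4][C@@H:9]1C#N`? C3 carries one hydrogen and a triple bond to N2, which bears the positive formal charge. N4, the neighbour of N2, carries one hydrogen and the negative formal charge. On the other molecule, C6 carries two methyl groups, C9 carries one hydrogen and the cyano group, and a double bond joins C6 to C9.

As drawn, from left to right, this step is a 1,3-dipolar cycloaddition of a nitrile imine to an alkene.

What stands on each side? The left side holds two molecules, the nitrile imine and the alkene. The right side holds one uncharged molecule with a ring of five atoms, running C3, N2, N4, C9, C6.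

Which bonds are new, and which are gone? C3-C6 and N4-C9 are the new bonds. C6-C9 drops to a single bond. C3-N2 is triple on the left and double on the right. No pair of bonded atoms comes apart.

The comparison is of electronic energies in the gas phase; the two levels differ in how the energy is computed, not in the structures: the geometries are those of B3LYP-D3(BJ)/def2-SVP; each reaction energy is taken between the separate, relaxed molecules of the two sides. For this step the calculation gives a reaction energy of -53.5 kcal/mol at B3LYP-D3(BJ)/def2-SVP and of -60.5 kcal/mol at ωB97M-V/def2-TZVP: a shift of -7.0 kcal/mol. Within the class, over 323 counted steps, the shift has its median at -5.1 kcal/mol; -6.4 kcal/mol to -2.9 kcal/mol holds eight of ten; this step, one of those counted, lies under that span. For a further step of this class, the reaction energy at ωB97M-V/def2-TZVP is estimated as the one at B3LYP-D3(BJ)/def2-SVP less 5.1 kcal/mol, give or take 2.2 kcal/mol, as far as that span reaches from the median; that margin is on the change of level alone. For this step the rule yields -53.5 kcal/mol less 5.1 kcal/mol, that is -58.6 kcal/mol, against -60.5 kcal/mol at ωB97M-V/def2-TZVP, a gap of 1.9 kcal/mol, inside the margin; since the margin is the span's longer side, a step beyond the end nearer the median can still lie inside it.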